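Let us put two reactions on the board side by side: the 2-furyl member, `C[C:5]#[N+:4][CH2-:7].C[C:9](C)=[N:3]c1ccco1>>C[C:5]1=[N:4][CH2:7][N:3](c2ccco2)[C:9]1(C)C`, and the cyclopropyl member, `C[C:5]#[N+:4][CH2-:7].C[C:9](C)=[N:3]C1CC1>>C[C:5]1=[N:4][CH2:7][N:3](C2CC2)[C:9]1(C)C`. They share the same first molecule, `C[C:5]#[N+:4][CH2-:7]`. Reading along it, C5 carries a methyl group and is triply bonded to N4, N4 bears the formal positive charge, and C7 is a methylene end with the formal negative charge. The second molecule in each reaction has a double bond between C9 and N3, and C9 carries two methyl groups.

What do the drawings ask of these atoms? C5-C9 forms and C7-N3 forms, and both new bonds arise in the same step as drawn. C9-N3 drops to a single bond, and C5-N4 drops from a triple to a double bond. The product `CC1=NCN(c2ccco2)C1(C)C` is drawn with a five-membered ring, and each of the four products in this series has that ring.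

Now look at what separates our two reactions. The carbon end, the methyl groups on C9 and the new ring are common to both, and the one difference is the group on N3. Two further members vary that same place: the methoxymethyl member, with `COC[N:3]=[C:9](C)C`, and the 3-furyl member, with `C[C:9](C)=[N:3]c1ccoc1`. The varied group is bonded directly to N3, one of the atoms that takes up a new bond.

We can sort the four members in two ways from the drawings alone. By the atom bonded to N3, the 2-furyl and 3-furyl members attach through a carbon of a furyl ring, while the methoxymethyl and cyclopropyl members attach through a saturated carbon. By the place of oxygen, the 2-furyl and methoxymethyl members have an oxygen directly on the atom bonded to N3. In the 3-furyl member one ring carbon stands between that atom and the ring oxygen, and the cyclopropyl member has no oxygen at all.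

Which of these groupings, if any, shows up in the energies? How high is the barrier for each member, and how far does each reaction go energetically? We need a convention for the energies: energies are given in electronic energy at ωB97M-V/def2-TZVP//B3LYP-D3(BJ)/def2-SVP in the gas phase and a barrier is counted from the separated molecules, unless something else is named.

Take the barriers. In rising order of the barrier in electronic energy above the separated molecules at ωB97M-V/def2-TZVP//B3LYP-D3(BJ)/def2-SVP in the gas phase: the 2-furyl member, 4.3 kcal/mol; the methoxymethyl member, 5.4 kcal/mol, and the 3-furyl member, 6.0 kcal/mol, about the same; the cyclopropyl member, 8.2 kcal/mol. Those four values span a range of 3.9 kcal/mol between the lowest and the highest value of the barrier in electronic energy above the separated molecules at ωB97M-V/def2-TZVP//B3LYP-D3(BJ)/def2-SVP in the gas phase in the series.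

Now the energy of the whole change, from the two molecules to the ring. The calculation assigns a reaction energy of -68.3 kcal/mol in electronic energy between the separate, relaxed molecules of the two sides at ωB97M-V/def2-TZVP//B3LYP-D3(BJ)/def2-SVP in the gas phase for the 2-furyl member. Next on the board goes a reaction energy of -68.5 kcal/mol in electronic energy between the separate, relaxed molecules of the two sides at ωB97M-V/def2-TZVP//B3LYP-D3(BJ)/def2-SVP in the gas phase for the methoxymethyl member. Beneath it we write a reaction energy of -66.9 kcal/mol in electronic energy between the separate, relaxed molecules of the two sides at ωB97M-V/def2-TZVP//B3LYP-D3(BJ)/def2-SVP in the gas phase for the cyclopropyl member. The fourth entry is a reaction energy of -67.8 kcal/mol in electronic energy between the separate, relaxed molecules of the two sides at ωB97M-V/def2-TZVP//B3LYP-D3(BJ)/def2-SVP in the gas phase for the 3-furyl member.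

We turn to the saddle points themselves. How far has each new bond come there, and does the group on N3 change that picture from member to member? One more convention is needed for this: the charges are IAO charges and the bond orders are of Wiberg's kind, in the IAO basis, at B3LYP-D3(BJ)/def2-SVP.

We begin with the 2-furyl member: C5-C9 has covered 38% of the way to its product bond order at the transition state of the 2-furyl member, and C7-N3 has covered 15% of the way to its product bond order. Comparing the two bonds directly, at the transition state of the 2-furyl member, C7-N3 is less advanced than C5-C9. In the methoxymethyl member, C5-C9 has covered 29% of the way to its product bond order at the transition state of the methoxymethyl member, and C7-N3 has covered 22% of the way to its product bond order. The cyclopropyl member has its own pair of values: C5-C9 has covered 28% of the way to its product bond order at the transition state of the cyclopropyl member, and C7-N3 has covered 22% of the way to its product bond order. For the 3-furyl member we write down that C5-C9 has covered 33% of the way to its product bond order at the transition state of the 3-furyl member, and C7-N3 has covered 20% of the way to its product bond order. Placing each saddle point on its path, the transition state is early in all four members.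

What about the carbon that begins triply bonded to N4 and ends up in the ring? How much charge does C5 carry at the saddle point in each member? The furyl pair shows a charge of 0.08 e on C5 at the transition state of the 2-furyl member and a charge of 0.04 e on C5 at the transition state of the 3-furyl member. The other two members show a charge of 0.02 e on C5 at the transition state of the methoxymethyl member and a charge of 0.02 e on C5 at the transition state of the cyclopropyl member.

One geometric quantity remains, the separation of the two carbons that are about to bond. How long is C5-C9 at the saddle point in each member? In rising order of the length of C5-C9 at the transition state: the 2-furyl member, 2.12 Å; the 3-furyl member, 2.21 Å; the methoxymethyl member, 2.27 Å, and the cyclopropyl member, 2.30 Å, about the same.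

Does the C5-C9 distance at the transition state go along with the barrier here?

Among the four members, in every pair that differs in both, the lower barrier in electronic energy above the separated molecules at ωB97M-V/def2-TZVP//B3LYP-D3(BJ)/def2-SVP in the gas phase goes with the shorter C5-C9 distance at the transition state; in one further pair the barrier differs though that distance does not.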